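`Fc1ccccc1[C:7]#[N+:3][S-:9].C[C:5]#[C:8]C=O`

The nitrile sulfide has a fluorophenyl group on C7, with the fluorine on the ring carbon next to the point of attachment. C7 is triply bonded to N3, which bears a formal positive charge, and N3 is joined to the terminal S9, which bears a formal negative charge. In the alkyne, C5 and C8 are the two triply bonded carbons: C5 carries a methyl group, C8 carries a formyl group, and neither bears a hydrogen. The reaction as drawn is `Fc1ccccc1[C:7]#[N+:3][S-:9].C[C:5]#[C:8]C=O>>C[c:5]1[s:9][n:3][c:7](-c2ccccc2F)[c:8]1C=O`.

Reading across the two sides, the three-atom unit and the two-carbon unit join end to end, so a ring of five atoms closes, running S9, N3, C7, C8, C5. Two bonds form. C7-C8 is a new bond that places the carbon with the fluorophenyl group beside the carbon with the formyl group. S9-C5 is a new bond that places the carbon with the methyl group beside sulfur. No bond breaks: C7-N3 and C8-C5, triple as drawn on the left, stand as ring bonds on the right, and neither is triple there. The product, an isothiazole, is drawn with no formal charge, so the charges on N3 and S9 are gone as drawn. The fluorophenyl group stays on C7, the formyl group on C8 and the methyl group on C5, and N3 and S9 carry no substituent. C7-C8 and S9-C5 belong to the same step. How high is its barrier?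

No structure was relaxed in a solvent: each number there rests on single points at the gas-phase geometries and is set against the gas phase; energies are electronic, at B3LYP-D3(BJ)/def2-SVP, the barrier counted from the complex of the two partners; 0.5 kcal/mol or less counts as about the same. For this step the calculation finds a barrier of 15.2 kcal/mol in the gas phase. The conductor-like model raises the barrier by 0.3 kcal/mol in acetonitrile and raises it by 0.1 kcal/mol in toluene: both count as about the same as in the gas phase. SMD raises the barrier by 0.8 kcal/mol in acetonitrile and raises it by 0.9 kcal/mol in toluene. The two continuum models part most for toluene: SMD gives a barrier 0.8 kcal/mol higher than the conductor-like model. The charges are IAO charges. The labelled atoms are C7, N3 and S9 of the nitrile sulfide and C5 and C8 of the alkyne, and the bonds that change at them are C7-C8 and S9-C5, which form, and C7-N3 and C8-C5, which are triple on the left and ring bonds on the right. The labelled atoms bear about as much charge, whatever its sign, at the transition state as at the reactant end of the path. Take 100 steps computed alike whose labelled atoms bear about as much charge, signs aside, at the transition state: acetonitrile in the conductor-like model lowers the barrier in 48 of them, leaves it about the same in 35 and raises it in 17; this step is among the 35 with about the same barrier; in SMD acetonitrile raises this step's barrier.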